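Start with what sits on and next to the reacting atoms in `[CH3:6][OH:1].C/[N:3]=[CH:4]/c1ccccc1Cl>>[CH2:6]=[O:1].C[NH:3][CH2:4]c1ccccc1Cl`: on the left a hydroxyl group on a methyl carbon, on the right a carbon-nitrogen double bond with a methyl group on the nitrogen and a chlorinated benzene ring on the carbon. As drawn, from left to right, this step is an uncatalysed transfer of two hydrogens from an alcohol to an imine.

What is the alcohol here? It is methanol, `[CH3:6][OH:1]`. C6 carries three hydrogens and O1, and O1 carries H1. Of the three hydrogens on C6, you follow H6; the other two stay on C6. And the imine? It is `C/[N:3]=[CH:4]/c1ccccc1Cl`, with C4 joined to N3 by the double bond. N3 bears its methyl group and no hydrogen. C4 bears one hydrogen and the benzene ring. The chlorine sits on the ring carbon next to the one joined to C4.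

Which atoms should you watch? Six: H1, O1 and C6 from the alcohol, H6 on C6, and N3 and C4 from the imine. Which bonds change between them? H6-C6 and O1-H1 break, and H6-C4 and H1-N3 form. H1 passes from O1 to N3, and H6 passes from C6 to C4. C6-O1 rises to a double bond: that is formaldehyde, `C=O`. C4-N3 drops to a single bond: that is the secondary amine `C[NH:3][CH2:4]c1ccccc1Cl`, with a new hydrogen on N3 and a second hydrogen on C4. The benzene ring, its chlorine and the methyl group on N3 take part in none of these bond changes.

Gas phase, electronic energies, barriers from the separated molecules; the geometries come from B3LYP-D3(BJ)/def2-SVP. From M06-2X/def2-TZVP to ωB97M-V/def2-TZVP this step's barrier goes from 30.3 kcal/mol to 29.9 kcal/mol: by -0.4 kcal/mol. Among the 50 steps of its class computed alike the median move is -0.2 kcal/mol; between -0.7 kcal/mol and +0.2 kcal/mol lie eight of ten: this step lies inside that span. Between M06-2X/def2-TZVP and ωB97M-V/def2-TZVP the class's median move is small, -0.2 kcal/mol: on a next step of this class computed alike it is the allowance that counts: 0.5 kcal/mol around the barrier at M06-2X/def2-TZVP with the median added, as in eight of ten or more of these steps. For this step too the sum came within the allowance: 30.1 kcal/mol, 0.2 kcal/mol from its barrier at ωB97M-V/def2-TZVP; without the median added the miss is 0.4 kcal/mol; this step is one of the 50 steps counted.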